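Start with the drawings, and ask only what they can answer. The trifluoroacetyl member reacts as `O=C(C(F)(F)F)/[CH:2]=[CH:5]/[O:4][CH2:9][C:8]#[CH:1]>>O=C(C(F)(F)F)[C@@H:2]([CH:1]=[C:8]=[CH2:9])[CH:5]=[O:4]`, and the ethoxycarbonyl member reacts as `CCOC(=O)/[CH:2]=[CH:5]/[O:4][CH2:9][C:8]#[CH:1]>>CCOC(=O)[C@H:2]([CH:1]=[C:8]=[CH2:9])[CH:5]=[O:4]`. Read the two side by side and one difference stands out: the group on C2. Both groups join C2 through a carbonyl carbon, and that carbon bears a trifluoromethyl group in one member and an ethoxy oxygen in the other. The rest of the drawing is common to both. A chain of six atoms runs from C2 through C5, O4, C9 and C8 to C1. C2-C1 forms and O4-C9 breaks. The varied group therefore sits directly on an atom that gains a bond.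

What has to be known before anything is claimed? Does the exchange touch the barrier at all, and in which direction? Does it touch the bond forming at C2, the bond breaking at the other side of the chain, or both? Where does each reaction end?

The barrier comes before everything else. Unless something else is named, an energy here is an electronic energy at ωB97M-V/def2-TZVP on geometries from B3LYP-D3(BJ)/def2-SVP in the gas phase, and a barrier is counted from the reactant at its lowest located minimum. With the group on C2 exchanged, the calculation finds that from the ethoxycarbonyl member to the trifluoroacetyl member the barrier in electronic energy above the reactant at its lowest located minimum at ωB97M-V/def2-TZVP//B3LYP-D3(BJ)/def2-SVP in the gas phase goes up by 1.4 kcal/mol, from 34.7 kcal/mol to 36.1 kcal/mol.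

A barrier is one number, and a sceptic wants to see the saddle point behind it, bond by bond. Bond orders are Wiberg bond orders in the IAO basis and charges are IAO charges, at B3LYP-D3(BJ)/def2-SVP. The bond to ask about at the outset is C2-C1, which forms on the atom carrying the group. Do the two saddle points differ there, or on the atoms at the other end of the chain? The two members are about the same in the share of its change in bond order that C2-C1 has made, the charge on O4, the charge on C9 and the charge on C1, all at the transition state.

Now the bond that breaks. How far has O4-C9 come in each member? In the optimised structures, the share of its change in bond order that O4-C9 has made at the transition state of the ethoxycarbonyl member, 47%, is smaller than that at the transition state of the trifluoroacetyl member, 53%. Within the trifluoroacetyl member the two drawn bonds can be compared directly: O4-C9 is further along than C2-C1 at the transition state of the trifluoroacetyl member.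

What sits on C2 itself, the atom carrying the group? Side by side, the saddle points show C2 with a charge of -0.25 e at the transition state of the trifluoroacetyl member and C2 with a charge of -0.23 e at the transition state of the ethoxycarbonyl member.

Where does each reaction end? As computed, the reaction energy in electronic energy between the separate, relaxed molecules of the two sides at ωB97M-V/def2-TZVP//B3LYP-D3(BJ)/def2-SVP in the gas phase for the ethoxycarbonyl member, -15.7 kcal/mol, is lower than that for the trifluoroacetyl member, -12.2 kcal/mol.

One check remains: how much of the gap between the barriers hangs on the method? In the calculation, the barrier in electronic energy above the reactant at its lowest located minimum at B3LYP-D3(BJ)/def2-SVP in the gas phase for the ethoxycarbonyl member, 30.2 kcal/mol, and that for the trifluoroacetyl member, 30.3 kcal/mol, are about the same.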